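Here is the step, `C=CC[N+:7](=[CH2:8])[O-:9].N#CC[CH:6]=[CH2:1]>>C=CC[N:7]1[CH2:8][CH2:1][C@@H:6](CC#N)[O:9]1`: the bonds to be made are C8-C1 and O9-C6, and the bonds to be taken down are C8-N7 and C1-C6, each of which drops to a single bond. The step drawn here, read from left to right, is a 1,3-dipolar cycloaddition of a nitrone to an alkene.

What do you have on the left? One partner is the nitrone `C=CC[N+:7](=[CH2:8])[O-:9]`. Its reacting atoms run C8, N7, O9. C8 is a methylene end with two hydrogens, doubly bonded to N7. N7 carries a formal plus charge and an allyl group. O9 carries a formal minus charge and is bonded to N7 alone.

The other partner is the alkene `[CH2:1]=[CH:6]CC#N`. Its double bond joins C1, a methylene end with two hydrogens, to C6, which holds one hydrogen and a cyanomethyl group. The cyano group stands one carbon away from C6, and its atoms carry no labels in this step. The double bond of the allyl group on N7 carries none either, and you find it drawn the same way on the right.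

Where does each end of the nitrone go? C8 joins C1, so one methylene end meets the other. O9 joins C6, the alkene carbon that holds the cyanomethyl group.

What comes out? The product is `C=CC[N:7]1[CH2:8][CH2:1][C@@H:6](CC#N)[O:9]1`, and it holds a ring of five atoms. Walk round it and you pass N7, C8, C1, C6 and O9, with O9 bonded back to N7. The bond N7-O9 is drawn single on both sides of the arrow. The formal charges on N7 and O9 are gone on the right. N7 still carries its allyl group, and C6 still carries its cyanomethyl group and one hydrogen. C6 is now a stereocentre, drawn with one configuration. C8 and C1 stand side by side in the ring as two methylene groups.

And the saddle point between these two ends? There the reacting atoms form a ring of five atoms, and the transition state is exo.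

How far a bond has come means the share that it has made of its change in Wiberg bond order between the path's two ends; energies are electronic, at B3LYP-D3(BJ)/def2-SVP, in the gas phase, counted from the complex of the two partners. The barrier comes to 12.4 kcal/mol, the reaction energy to -24.2 kcal/mol. At the saddle point C8-C1 measures 2.12 Å (bond order 0.43) and O9-C6 measures 2.14 Å (bond order 0.33). At the saddle point the two forming bonds have come 39% of their way on the mean; its class, 415 steps computed alike, has a median of 39%, with eight of ten from 30% to 42%: this step lies inside that span. Of these steps the half with a reaction energy of -20.9 kcal/mol or under has its saddle points at a median of 37%, the other half at 41%: in this class the bonds have come less far at the saddle points of the more downhill steps; this step is of the more downhill half. Over 87 classes computed alike the classes' saddle points lie at a median of 27% in the most downhill third of the classes, by their median reaction energies (-107.9 kcal/mol to -31.5 kcal/mol), of 39% in the middle third and of 51% in the third at the uphill end (-9.5 kcal/mol to +39.7 kcal/mol); this step's class, at -20.9 kcal/mol, stands in the middle third; for related steps textbooks know this direction, the more downhill the earlier the saddle point, as the Hammond postulate. In this step's class the bonds have come within 9 points of the class's median in eight of ten or more of the steps: so much to allow for on a next step of the class; less far the more downhill that next step is.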